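How high is the barrier for `O=c1o[cH:8][cH:3][cH:9][c:5]1C(F)(F)F.c1coc([C:7]#[CH:6])n1>>O=C1O[C@@H:8]2[CH:3]=[CH:9][C@@:5]1(C(F)(F)F)[CH:6]=[C:7]2c1ncco1`, and what does its transition state look like?

The first thing the forecaster thought on seeing the structures was that the pyranone ring would react as a diene across C5 and C8, and that the alkyne would add across C6 and C7. The step drawn here, read from left to right, is a Diels-Alder reaction of a 2-pyrone with an alkyne. Partner A is `O=c1o[cH:8][cH:3][cH:9][c:5]1C(F)(F)F`, which bears C3, C5, C8 and C9, and partner B is `[CH:6]#[C:7]c1ncco1`, which bears C6 and C7. In the drawing, C5 carries the trifluoromethyl group and C8 is bonded to the ring oxygen. C6 is the alkyne end with its hydrogen, and C7 carries the oxazole ring. Two bonds form, C5-C6 and C8-C7, and none breaks.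

Let us follow the forecaster to the barrier. The forecaster reasoned that the ring would be poor in electrons, with the lactone carbonyl in conjugation and the trifluoromethyl group pulling further. It thought the oxazole ring would make the alkyne modestly withdrawing too, so the pairing would lack a strong polar match. It reasoned that the ring would have to sacrifice its special stabilisation at the transition state, and that alkynes would be stiffer reaction partners than alkenes. The forecaster concluded that the barrier would stand somewhat above that of an unactivated ring-forming cycloaddition.

Next come the two new bonds. The forecaster judged the two ends separately. It reasoned that C5 would resist early approach because it would carry the trifluoromethyl group and would become quaternary. It expected the C8 end beside the ring oxygen to be the more polarizable terminus, and it expected the oxazole ring on C7 to delocalize developing charge. The forecaster concluded that C8-C7 would be the shorter contact at the transition state and that C5-C6 would be the longer. The forecaster pictured both distances as still beyond bonding and judged that the transition state would sit centrally between reactants and product.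

Now for the calculation. What follows is enthalpy at ωB97M-V/def2-TZVP on geometries from B3LYP-D3(BJ)/def2-SVP in the gas phase wherever nothing else is named, with each barrier counted from the separated molecules. The saddle point between the two sides carries a single imaginary frequency of 457i cm-1. One contact there comes out as a C8-C7 distance of 2.19 Å at the transition state. The forecast of 2.20 Å for C8-C7 is 0.01 Å longer than the calculated value and counts as a hit. On the trifluoromethyl side the optimised structure has a C5-C6 distance of 2.26 Å. The forecast of 2.40 Å for C5-C6 is 0.14 Å longer than the calculated value and counts as a hit. In the product the two new bonds stand at a C5-C6 distance of 1.52 Å at the product end of the path and a C8-C7 distance of 1.52 Å.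

How high is the climb to that saddle point? With the saddle point and the minima on both sides kept as optimised at B3LYP-D3(BJ)/def2-SVP, the barrier in enthalpy above the separated molecules in the gas phase comes to 13.8 kcal/mol at B3LYP-D3(BJ)/def2-SVP, 13.0 kcal/mol at B3LYP-D3(BJ)/6-31G(d), 18.9 kcal/mol at M06-2X/def2-TZVP, 11.1 kcal/mol at PBE0-D3(BJ)/def2-SVP and 18.4 kcal/mol at ωB97M-V/def2-TZVP. The blind forecast of 27.0 kcal/mol for the barrier in enthalpy above the separated molecules at ωB97M-V/def2-TZVP//B3LYP-D3(BJ)/def2-SVP in the gas phase lies 8.6 kcal/mol over the calculated value.

What does each molecule pay to reach its geometry at the saddle point? The electronic distortion energy of partner A at B3LYP-D3(BJ)/def2-SVP in the gas phase, 19.2 kcal/mol, is larger than that of partner B, 13.6 kcal/mol. Set against this is an electronic interaction energy of -19.4 kcal/mol between the two distorted partners at the transition state at B3LYP-D3(BJ)/def2-SVP in the gas phase. Which orbital pair stands closest? The gap from the HOMO of partner B to the LUMO of partner A at B3LYP-D3(BJ)/def2-SVP, 4.3 eV, is smaller than the gap from the HOMO of partner A to the LUMO of partner B at B3LYP-D3(BJ)/def2-SVP, 5.9 eV. For the whole step, the calculation arrives at a -43.2 kcal/mol reaction energy in enthalpy between the separate, relaxed molecules of the two sides at ωB97M-V/def2-TZVP//B3LYP-D3(BJ)/def2-SVP in the gas phase.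

That leaves the look of the transition state. Bond orders are Wiberg bond orders in the IAO basis and charges are IAO charges, at B3LYP-D3(BJ)/def2-SVP. Partner A has given up 0.03 e of charge at the transition state, and partner B has taken up 0.03 e of charge at the transition state. The two forming bonds show a bond order of 0.32 for C5-C6 at the transition state and a bond order of 0.33 for C8-C7. Inside the ring stand a bond order of 1.47 for C9-C3 and a bond order of 1.36 for C3-C8. The path runs in one stage. The two forming bonds have made 33% of their change in bond order on average at the transition state. The blind forecast that the transition state would be central does not hold: this is an early transition state.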